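`C[c:5]1[n:7][n:2][n:6](-c2cccc(-c3ccoc3)c2)[n:9]1`

Let us draw it out and stand back from the board. The ring has five atoms, one carbon and four nitrogens. C5 carries a methyl group and has N7 and N9 as its ring neighbours. N6 carries the aryl ring, a benzene ring with a furan ring at its meta position, and N6 sits between N2 and N9. The pair N2 and N7 bears no substituent at all. On the board we have `C[c:5]1[n:7][n:2][n:6](-c2cccc(-c3ccoc3)c2)[n:9]1>>C[C:5]#[N+:9][N-:6]c1cccc(-c2ccoc2)c1.[N:7]#[N:2]`. The step drawn here, read from left to right, is a loss of dinitrogen from a 2,5-disubstituted tetrazole to a nitrile imine.

Let us read the bond changes off the two sides. C5-N7 breaks and N6-N2 breaks, so two ring bonds are lost and the ring is open. The pair N2 and N7 leaves as dinitrogen, with a triple bond between them. On the other fragment, C5 and N9 are drawn with a triple bond. N9 is drawn with a positive charge and stays joined to N6, which keeps the aryl ring and is drawn with a negative charge. The methyl group stays on C5.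

What would one anticipate from these structures alone? The forecaster reasoned that the conjugated ring would have to be given up before the triple bond of dinitrogen could be complete, and it judged that this cost would make up the barrier. The forecaster expected N6-N2 to stretch first and C5-N7 to follow. It reasoned that a nitrogen-nitrogen single bond in the ring would be weaker than the carbon-nitrogen bond. It argued that the aryl group on N6 could stabilise the negative charge developing there as N6-N2 lengthened. The forecaster assumed that both bonds would break through a single saddle point with no intermediate, in one stage. It expected the transition state to sit midway, with the ring clearly opened and dinitrogen still unfinished.

With all that on the board, we walk the path from the reactant end. What do we watch? Two distances and two bond orders, and an energy beside them. Energies are given in electronic energy at B3LYP-D3(BJ)/def2-SVP in the gas phase, unless something else is named, and a barrier is counted from the minimum at the reactant end of the path. Charges are IAO charges and bond orders are Wiberg bond orders in the IAO basis.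

Our eyes go to the two ring bonds that have to go: at 1% of the stretch of the path in which the bonds change the electronic energy at B3LYP-D3(BJ)/def2-SVP in the gas phase is 10.7 kcal/mol above the minimum at the reactant end of the path, with C5-N7 at 1.37 Å (bond order 1.28), N6-N2 at 1.43 Å (1.16).

Now the question for the whole stretch: do these two bonds move as a pair, or one after the other? Each bond has a point where it stands midway through its own change, so we can mark those two points on one axis. In the calculation, N6-N2 reaches half of its change at 32% of the stretch of the path in which the bonds change. Then C5-N7 reaches half of its change at 54% of that stretch. The sequence: the blind forecast that N6-N2 would change before C5-N7 along the path holds: along the path N6-N2 changes before C5-N7.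

Does the profile show one summit, or a resting place on the way up? The forecast that the path would run in one stage holds: the path has a single stage.

Now we mark the summit on the same axis. The transition state lies at 59% of the stretch of the path in which the bonds change. The blind forecast that the transition state would be central does not hold: judged by how far the bond changes have come, the transition state is late.

How high is that summit? The calculation gives a barrier of 39.4 kcal/mol in electronic energy above the minimum at the reactant end of the path at B3LYP-D3(BJ)/def2-SVP in the gas phase. Beside it stands a barrier of 46.9 kcal/mol in electronic energy above the minimum at the reactant end of the path at ωB97M-V/def2-TZVP//B3LYP-D3(BJ)/def2-SVP in the gas phase. As for the height of the climb, the blind forecast of 42.0 kcal/mol for the barrier in electronic energy above the minimum at the reactant end of the path at B3LYP-D3(BJ)/def2-SVP in the gas phase came out 2.6 kcal/mol too high.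

Beyond the saddle point we return to the same two ring bonds: at 99% of the stretch of the path in which the bonds change the electronic energy at B3LYP-D3(BJ)/def2-SVP in the gas phase is 26.6 kcal/mol above the minimum at the reactant end of the path, with C5-N7 at 2.44 Å (bond order 0.07), N6-N2 at 2.50 Å (0.07). The point at 99% of that stretch is not the path's end: its energy stands 7.9 kcal/mol above the minimum at the product end of the path. The whole step carries a reaction energy in electronic energy between the minima at the two ends of the path at B3LYP-D3(BJ)/def2-SVP in the gas phase that comes to 18.7 kcal/mol.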